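Which groups sit on the reacting atoms can be read from the drawing: `CC(=O)[C:8]#[N+:5][O-:3].C[C:2]#[C:9]C1CCC1>>CC(=O)[c:8]1[n:5][o:3][c:2](C)[c:9]1C1CCC1`.

The step drawn here, read from left to right, is a 1,3-dipolar cycloaddition of a nitrile oxide to an alkyne.

What does each molecule bring to the step? In the nitrile oxide, the reacting chain runs C8, N5, O3. C8 is triple-bonded to N5 and carries an acetyl group, N5 has a formal positive charge, and O3 has a formal negative charge. In the alkyne, C2 and C9 are the triple-bonded carbons. A methyl group stands on C2, and a cyclobutyl group, with its ring of four carbons, stands on C9. Neither alkyne carbon carries a hydrogen.

Which atoms become joined? C8-C9 is a new bond between the carbon with the acetyl group and the carbon with the cyclobutyl group. O3-C2 is a new bond between the oxygen and the carbon with the methyl group.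

What do the triple bonds become? C8-N5 and C9-C2 are triple in the reactants and double in the product, drawn with localised bonds. The product has a five-membered ring of C8, N5, O3, C2 and C9, with no formal charge on N5 or O3.

The barriers told here are electronic energies, all at B3LYP-D3(BJ)/def2-SVP; no structure was relaxed in a solvent model: each such model acts on the gas-phase geometries as they are; the zero of every barrier is the separated molecules.

This step's barrier is 7.8 kcal/mol in the gas phase and 9.3 kcal/mol in a conductor-like polarizable continuum model of toluene, a shift of +1.5 kcal/mol with the change of medium.

Looking at all 285 counted steps of this class, a median shift of +1.1 kcal/mol is found, and a span of +0.6 kcal/mol to +1.6 kcal/mol for eight of ten; this step is one of the counted; it lies within that span.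

Turning to a further step of this class, to get the barrier in the conductor-like model of toluene, add 1.1 kcal/mol to the one in the gas phase; the margin that goes with the estimate is 0.5 kcal/mol, the farthest that the span runs from its median; the margin tells how well the one medium's barrier can stand in for the other's, nothing on the continuum model's accuracy.

On the present step 7.8 kcal/mol plus 1.1 kcal/mol comes out at 8.9 kcal/mol; the barrier computed in the conductor-like model of toluene is 9.3 kcal/mol; the two lie 0.4 kcal/mol apart, inside the margin; without the 1.1 kcal/mol of the rule the gap is 1.5 kcal/mol.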